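A: The forecaster saw the structures, the bonds that change, the level, the medium and the question. It saw no number from the calculation. The step as drawn is `N#C[C@H:9]1[C:5](=O)[CH:1]=[C:2]1Oc1ccccc1>>N#C/[CH:9]=[C:2](\Oc1ccccc1)[CH:1]=[C:5]=O`.

B: So it had two drawings and a list of bonds, and no energy of any kind. What can anyone read off those drawings?

A: On the left stands a four-membered ring of C1, C2, C9 and C5. C5 carries the carbonyl oxygen, C9 carries the cyano group and one hydrogen, and C2 carries the phenoxy group. C1 and C2 share the ring double bond.

B: And on the right?

A: The ring is gone. C5-C9 breaks, C5-C1 rises to a double bond, C2-C9 rises to a double bond and C1-C2 drops to a single bond. The oxygen stays on C5, the phenoxy group stays on C2 and the cyano group stays on C9.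

A: As drawn, from left to right, this step is an electrocyclic ring opening of a cyclobutenone to a vinylketene.

B: What did the forecaster make of the two substituents?

A: It reasoned that the phenoxy oxygen on C2 would push lone-pair density into the ring alkene. That donation should stabilise the developing extended pi system. It expected the cyano group on C9 to interact favourably with the electron density of the breaking bond and to ease the step modestly. The forecaster concluded that both groups should lower the barrier relative to the unsubstituted ring.

B: And the saddle point?

A: The forecaster pictured C5-C9 stretched well beyond a normal single bond and still short of the open-chain separation. It reasoned that the pi bonds would be only partly formed at the saddle, so the transition state should lie roughly midway.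

B: Start with the bond that breaks. Where does it begin, and where has it got to at the saddle point?

A: The optimised structure has C5-C9 measuring 1.61 Å at the reactant end of the path. Along the path the stretch reaches C5-C9 measuring 2.15 Å at the transition state. The forecast of 2.12 Å for C5-C9 came out 0.03 Å too short, which counts as a hit.

B: How high is the climb?

A: For the energies, barriers are counted from the minimum at the reactant end of the path; unless something else is named they are given in electronic energy, in the gas phase, at B3LYP-D3(BJ)/def2-TZVP//B3LYP-D3(BJ)/def2-SVP. The step costs a 13.3 kcal/mol barrier in electronic energy above the minimum at the reactant end of the path at B3LYP-D3(BJ)/def2-TZVP//B3LYP-D3(BJ)/def2-SVP in the gas phase. The blind forecast of 26.0 kcal/mol for the barrier in electronic energy above the minimum at the reactant end of the path at B3LYP-D3(BJ)/def2-TZVP//B3LYP-D3(BJ)/def2-SVP in the gas phase came out 12.7 kcal/mol too high.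

B: And the product against the reactant?

A: The step ends with a reaction energy in electronic energy between the minima at the two ends of the path at B3LYP-D3(BJ)/def2-TZVP//B3LYP-D3(BJ)/def2-SVP in the gas phase that comes to -6.3 kcal/mol.

B: What about the electrons at C5 and C9?

A: Here the bond orders are of Wiberg's kind, in the IAO basis and the charges are IAO charges, at B3LYP-D3(BJ)/def2-SVP. The reactant carries 0.38 e on C5 at the reactant end of the path and -0.23 e on C9. The saddle point carries 0.43 e on C5 at the transition state and -0.35 e on C9.

B: How far have the bonds come at that point?

A: The breaking bond stands at a bond order of 0.37 for C5-C9. C5-C9 has made 59% of its change in bond order. The other three bonds on the list show a bond order of 1.33 for C5-C1, a bond order of 1.17 for C2-C9 and a bond order of 1.36 for C1-C2. Along the path the bonds change in one stage. The blind forecast that the transition state would be central holds: this is a central transition state.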